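`[N-:1]=[N+:7]=[O:3].O=[N+]([O-])[C:8]1=[CH:9]CCC1`

I start with what is drawn. C8 carries the nitro group and sits in a five-membered carbon ring. C9, its neighbour across the double bond, carries one hydrogen and a ring methylene. The other molecule is a three-atom chain: N1 at one end with a negative formal charge, N7 in the middle with a positive one, O3 at the far end.

I write the step out: `[N-:1]=[N+:7]=[O:3].O=[N+]([O-])[C:8]1=[CH:9]CCC1>>O=[N+]([O-])[C@:8]12CCC[C@H:9]1[N:1]=[N:7][O:3]2`.

The step drawn here, read from left to right, is a 1,3-dipolar cycloaddition of nitrous oxide to an alkene.

I can count the changes from the drawing. Two bonds form, O3-C8 and N1-C9. C8-C9 drops to a single bond, and so does O3-N7. The reacting atoms form a ring of five atoms at the transition state.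

Now, how hard is this? The forecaster reasoned that nitrous oxide would be the weak link. It reasoned that the stable pi system of the dipole and the cost of bending its linear frame would make the climb hard with any partner. The forecaster thought the nitro group would help through polarization, but it judged that lost conjugation at C8 would take some of that help back.

And the energy of the whole step? The forecaster reasoned that two new sigma bonds should pay for two lost pi bonds. It expected the weak nitrogen-oxygen single bond, the new fused bicycle and the lost conjugation to eat into that gain, and it assumed that nitrous oxide would keep its stability on the reactant side.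

I need a convention now: energies are given in electronic energy at ωB97M-V/def2-TZVP//B3LYP-D3(BJ)/def2-SVP in the gas phase and a barrier is counted from the separated molecules, unless something else is named.

I start from the bare saddle point, which stands at a 28.4 kcal/mol barrier at ωB97M-V/def2-TZVP//B3LYP-D3(BJ)/def2-SVP in the gas phase, in electronic energy, above the separated molecules.

The blind forecast of 29.0 kcal/mol for the barrier in electronic energy above the separated molecules at ωB97M-V/def2-TZVP//B3LYP-D3(BJ)/def2-SVP in the gas phase came out 0.6 kcal/mol too high, which counts as a hit.

I move to the next kind of energy. Zero-point energy is the vibrational energy that a molecule keeps even in its lowest state. I include it and get a 29.3 kcal/mol barrier at ωB97M-V/def2-TZVP//B3LYP-D3(BJ)/def2-SVP in the gas phase, in electronic energy with zero-point energy, above the separated molecules. Enthalpy brings a 28.4 kcal/mol barrier at ωB97M-V/def2-TZVP//B3LYP-D3(BJ)/def2-SVP in the gas phase, in enthalpy, above the separated molecules. Free energy is the next stop, with a 40.8 kcal/mol barrier at ωB97M-V/def2-TZVP//B3LYP-D3(BJ)/def2-SVP in the gas phase, in free energy (harmonic, 1 atm), above the separated molecules. I treat the low modes differently and have a 40.8 kcal/mol barrier at ωB97M-V/def2-TZVP//B3LYP-D3(BJ)/def2-SVP in the gas phase, in free energy (low modes after Grimme, 1 atm), above the separated molecules. I switch the standard state and arrive at a 38.9 kcal/mol barrier at ωB97M-V/def2-TZVP//B3LYP-D3(BJ)/def2-SVP in the gas phase, in free energy (low modes after Grimme, 1 M), above the separated molecules.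

Now I change the method and nothing else. Keeping the structures of the saddle point and of the minima on both sides as B3LYP-D3(BJ)/def2-SVP gave them, the barrier in electronic energy above the separated molecules in the gas phase is 23.3 kcal/mol at B3LYP-D3(BJ)/def2-SVP, 23.3 kcal/mol at PBE0-D3(BJ)/def2-SVP, 28.3 kcal/mol at ωB97X-D/6-311+G(d,p) and 28.4 kcal/mol at ωB97M-V/def2-TZVP. I take the shifts one at a time. Set against B3LYP-D3(BJ)/def2-SVP, PBE0-D3(BJ)/def2-SVP//B3LYP-D3(BJ)/def2-SVP moves the barrier, counted from the separated molecules, by 0.0 kcal/mol: the two values count as about the same; both barriers are in electronic energy in the gas phase. Set against B3LYP-D3(BJ)/def2-SVP, ωB97X-D/6-311+G(d,p)//B3LYP-D3(BJ)/def2-SVP raises the barrier, counted from the separated molecules, by 5.0 kcal/mol; both barriers are in electronic energy in the gas phase.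

Where does the step lead? It closes with a reaction energy of -11.7 kcal/mol at ωB97M-V/def2-TZVP//B3LYP-D3(BJ)/def2-SVP in the gas phase, in electronic energy, between the minima at the two ends of the path. The geometry's own method has a reaction energy of -5.2 kcal/mol at B3LYP-D3(BJ)/def2-SVP in the gas phase, in electronic energy, between the minima at the two ends of the path. I also note a reaction energy of -15.2 kcal/mol at ωB97M-V/def2-TZVP//B3LYP-D3(BJ)/def2-SVP in the gas phase, in electronic energy, between the separate, relaxed molecules of the two sides.

The blind forecast of -15.0 kcal/mol for the reaction energy in electronic energy between the separate, relaxed molecules of the two sides at ωB97M-V/def2-TZVP//B3LYP-D3(BJ)/def2-SVP in the gas phase came out 0.2 kcal/mol too high, which counts as a hit.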